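Furan, `o1[cH:4][cH:9][cH:3][cH:2]1`, and nitroethene, `O=[N+]([O-])[CH:5]=[CH2:1]`, are the starting structures of both paths, and the reaction as drawn is `o1[cH:4][cH:9][cH:3][cH:2]1.O=[N+]([O-])[CH:5]=[CH2:1]>>O=[N+]([O-])[C@@H:5]1[C@@H:2]2O[C@@H:4]([CH:9]=[CH:3]2)[CH2:1]1`. Furan is the diene. Its four carbons run in the row C4, C9, C3, C2, and the ring oxygen joins the two ends of that row, C2 and C4. C9 and C3 are the inner carbons. Nitroethene is the dienophile: C5 carries the nitro group, and C1 is the methylene end.

Which bonds must change? Two bonds form, C4-C1 and C2-C5. They close a ring of six atoms through C4, C9, C3, C2, C5 and C1, while the oxygen keeps its bonds to C2 and C4 and remains as a bridge. C9-C3 rises to a double bond, and C4-C9, C3-C2 and C1-C5 each drop to a single bond. The nitro group stays on C5 throughout.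

Where, then, is the fork, if the bonds are alike on both sides? It lies in the name of the path. The reference group for that name is the nitro group. The exo path ends at `O=[N+]([O-])[C@H]1C[C@@H]2C=C[C@H]1O2` and the endo path at `O=[N+]([O-])[C@H]1C[C@H]2C=C[C@@H]1O2`, two drawings with the same connections and different stereocentres. In each transition state the reacting atoms form a ring of six atoms.

That leaves several questions open. Where on its path does each transition state stand? How high is each barrier? How do the two products compare? And how evenly do the two new bonds grow on each path?

Take the position on the path. To follow the bonds, note that bond orders are Wiberg bond orders in the IAO basis, at B3LYP-D3(BJ)/def2-SVP. Along the way from the separate molecules to the bridged ring, the transition state is central in both paths. How far have the forming bonds come in each case? The two paths are about the same in the mean share of their change in bond order that the two forming bonds have made, the share of its change in bond order that C4-C1 has made and the share of its change in bond order that C2-C5 has made, all at the transition state.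

Now the height of each barrier. What follows is electronic energy at ωB97M-V/def2-TZVP on geometries from B3LYP-D3(BJ)/def2-SVP in the gas phase, with each barrier counted from the separated molecules, wherever nothing else is named. Setting the exo and endo paths side by side, from the exo path to the endo path the barrier in electronic energy above the separated molecules at ωB97M-V/def2-TZVP//B3LYP-D3(BJ)/def2-SVP in the gas phase goes down by 1.9 kcal/mol, from 17.2 kcal/mol to 15.3 kcal/mol. With both barriers in place, the endo path is favoured over the exo path, of the paths computed.

What of the two bridged products themselves, each with its oxygen bridge and its nitro group on C5? For these, the reaction energy in electronic energy between the separate, relaxed molecules of the two sides at ωB97M-V/def2-TZVP//B3LYP-D3(BJ)/def2-SVP in the gas phase on the exo path, -16.0 kcal/mol, and that on the endo path, -16.6 kcal/mol, are about the same.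

What sets the two transition states apart? One question concerns how evenly C4-C1 and C2-C5 have grown at each saddle point. Here the calculation has an answer in a single measure: the synchronicity at the exo transition state, 0.75, is larger than that at the endo transition state, 0.67.

Which of the two new bonds has come further on each path? C4-C1 joins the methylene end to the diene, and C2-C5 joins the carbon that bears the nitro group to the other end of the diene. At the exo transition state, C4-C1 is further along than C2-C5, and at the endo transition state, C2-C5 is less advanced than C4-C1.

One question remains: how do the two barriers look at the level that supplied the geometries? The barrier in electronic energy above the separated molecules at B3LYP-D3(BJ)/def2-SVP in the gas phase on the endo path, 11.0 kcal/mol, is lower than that on the exo path, 13.6 kcal/mol.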